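Let us put the two carbodiimides on the board, `CN=C=NC(F)(F)F` and `CN=C=NC1CCC1`, and beside each the same acid, `CC(=O)O`. With labels we write the trifluoromethyl member as `C[N:6]=[C:3]=NC(F)(F)F.C[C:2](=[O:9])[OH:7]>>C[NH:6]/[C:3](=N/C(F)(F)F)[O:9][C:2](C)=[O:7]`. Both carbodiimides carry a methyl group on N6, and C3 stands between N6 and the other nitrogen. That other nitrogen is where our two reactions part: it bears a trifluoromethyl group in one member and a cyclobutyl group in the other. In the acid, O9 is doubly bonded to C2, and H7 sits on O7. As drawn, C3-O9 forms, N6-H7 forms and O7-H7 breaks. The group we vary sits on neither of the atoms that gain a bond in the carbodiimide, but its nitrogen stands next to C3.

What can one say from this drawing alone? Looking only at these structures the forecaster reasoned that the attack of O9 on C3 would be the decisive event. The forecaster expected the far nitrogen to carry a growing share of negative charge as that bond formed. It reasoned that a trifluoromethyl group would pull density away from that nitrogen and from C3. It expected C3 to be a better electrophile and the growing charge to be stabilized. The forecaster thought a cyclobutyl group would release density toward nitrogen and do the opposite in a mild way. It judged that any loss of basicity at N6 would be a secondary effect. It concluded that the trifluoromethyl member would have the lower barrier and guessed a size for the gap.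

Unless something else is named, an energy here is an electronic energy at ωB97M-V/def2-TZVP on geometries from B3LYP-D3(BJ)/def2-SVP in the gas phase, and a barrier is counted from the complex of the two partners. The blind forecast that the trifluoromethyl member would have the lower barrier holds: the barrier in electronic energy above the complex of the two partners at ωB97M-V/def2-TZVP//B3LYP-D3(BJ)/def2-SVP in the gas phase for the trifluoromethyl member, 15.2 kcal/mol, is lower than that for the cyclobutyl member, 17.4 kcal/mol. As for the size of the gap, the blind forecast of 4.0 kcal/mol for the gap by which the trifluoromethyl member would lie below the other, both barriers taken in electronic energy above the complex of the two partners at ωB97M-V/def2-TZVP//B3LYP-D3(BJ)/def2-SVP in the gas phase, came out 1.8 kcal/mol too large, which counts as a hit. In the calculation, the barrier in electronic energy above the complex of the two partners at ωB97M-V/def2-TZVP//B3LYP-D3(BJ)/def2-SVP in the gas phase of the trifluoromethyl member lies 2.2 kcal/mol below that of the cyclobutyl member.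

Now we go to the two saddle points, and we fix our terms: by bond order is meant the Wiberg bond order in the IAO basis, by charge the IAO charge, at B3LYP-D3(BJ)/def2-SVP. The nitrogen of the varied group stands next to C3. The bond to ask about at once is C3-O9. The share of its change in bond order that C3-O9 has made at the transition state of the trifluoromethyl member, 41%, is larger than that at the transition state of the cyclobutyl member, 24%. Then we follow the proton. The share of its change in bond order that N6-H7 has made at the transition state of the trifluoromethyl member, 32%, is smaller than that at the transition state of the cyclobutyl member, 63%. On the acid's side of that proton, the share of its change in bond order that O7-H7 has made at the transition state of the trifluoromethyl member, 31%, is smaller than that at the transition state of the cyclobutyl member, 64%.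

Let us take each member on its own. For the cyclobutyl member, N6-H7 is further along than C3-O9 at the transition state of the cyclobutyl member, and O7-H7 and N6-H7 are about equally far along at the transition state of the cyclobutyl member. For the trifluoromethyl member, N6-H7 and O7-H7 are about equally far along at the transition state of the trifluoromethyl member. Along the path, the transition state of the trifluoromethyl member is early, and the transition state of the cyclobutyl member is central.

Now the charges, with the acid's oxygens to begin with. The charge on O9 at the transition state of the cyclobutyl member, -0.55 e, is more negative than that at the transition state of the trifluoromethyl member, -0.40 e, and the charge on O7 at the transition state of the cyclobutyl member, -0.52 e, is more negative than that at the transition state of the trifluoromethyl member, -0.44 e. On the carbodiimide side, the charge on N6 at the transition state of the trifluoromethyl member, -0.34 e, is more negative than that at the transition state of the cyclobutyl member, -0.30 e, and the charge on C3 at the transition state of the cyclobutyl member, 0.40 e, is more negative than that at the transition state of the trifluoromethyl member, 0.43 e.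

We turn to where each step ends, and the reaction energy in electronic energy between the minima at the two ends of the path at ωB97M-V/def2-TZVP//B3LYP-D3(BJ)/def2-SVP in the gas phase for the trifluoromethyl member, -17.2 kcal/mol, is lower than that for the cyclobutyl member, -4.9 kcal/mol.

One more look at the barriers, now with the energies of the geometry optimisation itself. The trifluoromethyl member has a barrier of 12.9 kcal/mol in electronic energy above the complex of the two partners at B3LYP-D3(BJ)/def2-SVP in the gas phase for the trifluoromethyl member. The cyclobutyl member has a barrier of 15.1 kcal/mol in electronic energy above the complex of the two partners at B3LYP-D3(BJ)/def2-SVP in the gas phase for the cyclobutyl member.

Does the progress of N6-H7 at the transition state go along with the barrier in this pair?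

In this pair the lower barrier in electronic energy above the complex of the two partners at ωB97M-V/def2-TZVP//B3LYP-D3(BJ)/def2-SVP in the gas phase goes with the smaller share of its change in bond order that N6-H7 has made at the transition state.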